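The exam question asks how high the barrier of the step below stands, and by how much that number differs between levels of theory applied to one set of optimised structures.

In the reactant `Clc1cccc(-c2cnc[c:9]([N:4]=[N+:8]=[N-:7])[n:6]2)c1`, the azide group is bonded through N4 to C9, a carbon of a six-membered ring with two nitrogen atoms. N8 stands in the middle of the azide chain with a formal positive charge, and N7 stands at its end with a formal negative charge. The ring nitrogen N6 is bonded to C9 and also to the ring carbon that bears the chlorophenyl group, whose chlorine lies outside the reacting part of the molecule. The product is `Clc1cccc(-c2cnc[c:9]3[n:4][n:8][n:7][n:6]23)c1`. Comparing the two structures, N6-N7 forms. In the drawn product, a five-membered ring of four nitrogen atoms and one carbon is fused to the six-membered ring, and no formal charges remain.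

As drawn, from left to right, this step is an azide-tetrazole ring closure.

The saddle point and the minima on both sides were optimised at B3LYP-D3(BJ)/def2-SVP in gas phase, and every other level here is a single point on those structures. For the energies, the level is B3LYP-D3(BJ)/def2-SVP in the gas phase, the energies are given in electronic energy and a barrier is counted from the reactant at its lowest located minimum, unless something else is named. How high is the barrier to closing N6-N7 at each level? What reaction energy goes with each? How large are the shifts against the geometry's own level?

The optimisation level itself has a barrier that comes to 21.7 kcal/mol above the reactant at its lowest located minimum, in electronic energy at B3LYP-D3(BJ)/def2-SVP in the gas phase. The first single point on these structures yields a barrier that comes to 22.7 kcal/mol above the reactant at its lowest located minimum, in electronic energy at B3LYP/def2-SVP//B3LYP-D3(BJ)/def2-SVP in the gas phase. The next one returns a barrier that comes to 21.7 kcal/mol above the reactant at its lowest located minimum, in electronic energy at M06-2X/6-31G(d)//B3LYP-D3(BJ)/def2-SVP in the gas phase. A third single point has a barrier that comes to 20.4 kcal/mol above the reactant at its lowest located minimum, in electronic energy at PBE0-D3(BJ)/def2-TZVP//B3LYP-D3(BJ)/def2-SVP in the gas phase. The fourth yields a barrier that comes to 22.7 kcal/mol above the reactant at its lowest located minimum, in electronic energy at ωB97X-D/def2-TZVP//B3LYP-D3(BJ)/def2-SVP in the gas phase.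

Now the reaction energies, taken in the same order of levels. The optimisation level has a reaction energy that comes to 4.6 kcal/mol between the reactant and the product, each at its lowest located minimum, in electronic energy at B3LYP-D3(BJ)/def2-SVP in the gas phase. The first single point returns a reaction energy that comes to 5.9 kcal/mol between the reactant and the product, each at its lowest located minimum, in electronic energy at B3LYP/def2-SVP//B3LYP-D3(BJ)/def2-SVP in the gas phase. The next one yields a reaction energy that comes to -2.2 kcal/mol between the reactant and the product, each at its lowest located minimum, in electronic energy at M06-2X/6-31G(d)//B3LYP-D3(BJ)/def2-SVP in the gas phase. The third has a reaction energy that comes to -1.4 kcal/mol between the reactant and the product, each at its lowest located minimum, in electronic energy at PBE0-D3(BJ)/def2-TZVP//B3LYP-D3(BJ)/def2-SVP in the gas phase. The fourth returns a reaction energy that comes to -0.1 kcal/mol between the reactant and the product, each at its lowest located minimum, in electronic energy at ωB97X-D/def2-TZVP//B3LYP-D3(BJ)/def2-SVP in the gas phase.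

That leaves the shifts of the barrier against the geometry's own level. For the first of them, in electronic energy in the gas phase, the change from B3LYP-D3(BJ)/def2-SVP to M06-2X/6-31G(d)//B3LYP-D3(BJ)/def2-SVP moves the barrier, counted from the reactant at its lowest located minimum, by 0.0 kcal/mol: the two values count as about the same. For the second, in electronic energy in the gas phase, the change from B3LYP-D3(BJ)/def2-SVP to PBE0-D3(BJ)/def2-TZVP//B3LYP-D3(BJ)/def2-SVP lowers the barrier, counted from the reactant at its lowest located minimum, by 1.3 kcal/mol.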